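`O=C(NCCCCNc1c2ccc(cc2ncc1)Cl)/C=C/[C:6](=[O:5])[N:1]1[CH2:3][CH2:7][CH:8]([NH2:4])[CH2:9][CH2:2]1`

A: The groups beside the moving part are a carbonyl carbon C6 with its oxygen O5, bonded to N1, and an amino group N4, bonded to C8. `O=C(NCCCCNc1c2ccc(cc2ncc1)Cl)/C=C/[C:6](=[O:5])[N:1]1[CH2:3][CH2:7][CH:8]([NH2:4])[CH2:9][CH2:2]1`

B: The moving part is the ring itself, C7-C3-N1-C2-C9-C8. What does it do in this step?

A: The step is a piperidine ring passing out of its chair.

B: Beyond C6, a side chain runs through a second amide and a chain of methylene groups to a chlorinated quinoline. What produced the numbers for this ring?

A: OrbMol v2 (a neural network potential) provided the energies and geometries.

B: Which chair is this, and where does the motion end?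

A: The chair is the one in which N4 on C8 is axial. From the chair the ring goes over to a boat-like form.

B: The forecaster took the acylated N1 to be nearly flat and conjugated with the carbonyl, which removed a pucker-resistant centre and eased the torsions around it, leaving the ring somewhat easier to distort than a plain cyclohexane. The forecaster then weighed the strain between the carbonyl substituents and the ring methylenes C2 and C3, and judged that it largely persisted as the ring twisted, giving little help or penalty. The path, the forecaster reasoned, had to cross a half-chair-like region where the torsions around C7-C8-C9 and the neighbouring bonds eclipsed, at a cost a little under the classic carbocyclic value. The forecaster charged the starting chair a mild penalty for gauche contacts between N4 and the axial hydrogens on C2 and C3, and thought that a twist form relieved them by moving N4 to an isoclinal position, which brought the barrier and the end energy down a little against an unsubstituted ring. The forecaster allowed that a boat-like shape brought N4 somewhat toward the N1 side, but dismissed a real hydrogen bond to O5, as the carbonyl pointed outward. The forecaster left the side chain as a spectator and settled on a twist-boat well above the start, with a barrier roughly twice that height.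

A: What energy scale applies to the result?

B: Values are gas-phase electronic energy, counted from the first minimum.

A: The path crosses a saddle point 5.9 kcal/mol above the start.

B: The path started from one starting conformer.

A: On the barrier the forecaster gave 9.0 kcal/mol, which is 3.1 kcal/mol too high.

B: And the end of the path?

A: Counted from the start, the final form is 3.3 kcal/mol higher. On end minus start the forecaster named 4.0 kcal/mol, which is 0.7 kcal/mol too high. The calculation also gives 2.6 kcal/mol for the reverse step.

B: What does the ring look like at the top of the path?

A: At the transition state the total pucker of the ring comes to 0.61 Å; it is 0.56 Å in the chair and 0.74 Å in the boat-like form. The tilt about N1-C6, counted from flat, measures about 0° in the transition state.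

B: The potential was trained to match ωB97M-V with def2-TZVPD.

A: Whether this chair is the lower of the two was not computed.

B: Other ways out of this chair, and the other chair, were not computed.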